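`FC(F)(F)[C:7]#[N+:1][O-:9].COC[C:3]#[CH:6]>>COC[c:3]1[c:7](C(F)(F)F)[n:1][o:9][cH:6]1`

`C[C:7]#[N+:1][O-:9].COC[C:3]#[CH:6]>>COC[c:3]1[c:7](C)[n:1][o:9][cH:6]1`

Each of the two reactions drawn here, read from left to right, is a 1,3-dipolar cycloaddition of a nitrile oxide to an alkyne.

One group separates the two structures: C7 carries a trifluoromethyl group in the trifluoromethyl member and a methyl group in the methyl member. Everything else in the drawings is identical. Each member starts from two molecules. One is the nitrile oxide, a chain of three atoms, C7, N1 and O9, with C7 triple-bonded to N1, a formal plus charge on N1 and a formal minus charge on O9. The other, common to both members, is methyl propargyl ether: a terminal alkyne with the triple bond C3-C6, where C6 carries a hydrogen and C3 carries a methoxymethyl group. Two bonds form in each reaction, C7-C3 and O9-C6, and no bond is drawn as breaking. The triple bonds C7-N1 and C3-C6 end up as ring bonds of the product. The changed group sits directly on C7, an atom that gains a bond. Each product is an isoxazole, a five-membered ring of O9, N1, C7, C3 and C6. It carries the changed group on C7, the methoxymethyl group on the neighbouring C3, and a hydrogen on C6.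

One set of geometries, from B3LYP-D3(BJ)/def2-SVP, serves both levels; all barriers here are electronic energies in the gas phase; gaps of 1.0 kcal/mol or less are left uncalled; for either member a barrier is the height above the separated molecules. At B3LYP-D3(BJ)/def2-SVP, the trifluoromethyl member has a barrier of 7.7 kcal/mol and the methyl member one of 9.0 kcal/mol: the trifluoromethyl member has the lower barrier, by 1.3 kcal/mol. The trifluoromethyl member comes to a barrier of 10.8 kcal/mol at B3LYP-D3(BJ)/def2-TZVP, the methyl member to one of 12.4 kcal/mol; the gap is 1.6 kcal/mol, and the lower barrier is the trifluoromethyl member's. The trifluoromethyl member's barrier moves by +3.1 kcal/mol from B3LYP-D3(BJ)/def2-SVP to B3LYP-D3(BJ)/def2-TZVP, the methyl member's by +3.4 kcal/mol; the methyl member's barrier less the trifluoromethyl member's makes a gap of +1.3 kcal/mol before the change and of +1.6 kcal/mol after, a move of 0.3 kcal/mol. Taking the counted pairs of the class together, 101 pairs of 82 reactions, a barrier's move has a median size of 2.5 kcal/mol, a gap's move one of 0.3 kcal/mol, and eight of ten gaps move by no more than 0.8 kcal/mol; counted over the 51 pairs whose gap is called at B3LYP-D3(BJ)/def2-SVP: the same order at B3LYP-D3(BJ)/def2-TZVP in 43, the other order in none, too close to call in 8; this pair is one of those counted. Turning to a further pair of the class, the gap at B3LYP-D3(BJ)/def2-TZVP is usually found within 0.8 kcal/mol of the gap at B3LYP-D3(BJ)/def2-SVP; a barrier by itself moves by 2.5 kcal/mol in the median, at least twice as far as a gap (0.3 kcal/mol); what is counted is what the change of level does to a pair's gap, not the error of either level. This pair's gap moves by 0.3 kcal/mol, within the allowance of 0.8 kcal/mol; the order of the two holds, with the trifluoromethyl member the lower at B3LYP-D3(BJ)/def2-SVP as at B3LYP-D3(BJ)/def2-TZVP.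

How often such an estimate holds was counted on some computed cases of the class; for further cases it may hold less often.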